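`C[CH:6]=[CH2:9].N[C:7](=O)[N:4](O)O`

Let us draw the ring of four atoms at the saddle point: C6, C9, C7 and N4. This ring is where all the bonds change. On the left of the board we have `[CH2:9]=[CH:6]C`, with C6 carrying the methyl group and C9 as the methylene end of the double bond. Beside it stands `N[C:7](=O)[N:4](O)O`, where C7 is a carbonyl carbon with an amino group and N4 carries two hydroxyl groups. On the right we have `C[CH:6]([CH2:9][C:7](N)=O)[N:4](O)O`. Reading across, C9-C7 forms, C6-N4 forms, N4-C7 breaks, and C6-C9 drops to a single bond. So the two alkene carbons end up inserted between the carbonyl carbon and the nitrogen, all in this one step.

We locate the saddle point and the minima on both sides at B3LYP-D3(BJ)/def2-SVP, and every other level we bring in is a single point on those structures. What does the change to each of those levels do to the barrier of this step? And what barrier stands at each level? The level is B3LYP-D3(BJ)/def2-SVP in the gas phase and the energies are given in electronic energy, unless something else is named; a barrier is counted from the separated molecules.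

We begin with the level that shares its basis set with the geometry's own level. In electronic energy in the gas phase, the change from B3LYP-D3(BJ)/def2-SVP to B3LYP/def2-SVP//B3LYP-D3(BJ)/def2-SVP raises the barrier, counted from the separated molecules, by 7.2 kcal/mol. Two levels remain, and they share a basis set with each other. We write the second shift next to the one we have. In electronic energy in the gas phase, the change from B3LYP-D3(BJ)/def2-SVP to M06-2X/def2-TZVP//B3LYP-D3(BJ)/def2-SVP raises the barrier, counted from the separated molecules, by 5.8 kcal/mol. The third shift stands beneath it. In electronic energy in the gas phase, the change from B3LYP-D3(BJ)/def2-SVP to ωB97M-V/def2-TZVP//B3LYP-D3(BJ)/def2-SVP raises the barrier, counted from the separated molecules, by 5.6 kcal/mol.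

With the shifts on the board, we write down the barriers themselves, starting from the geometry's own level and keeping the same order of levels after it. Keeping the structures of the saddle point and of the minima on both sides as B3LYP-D3(BJ)/def2-SVP gave them, the barrier in electronic energy above the separated molecules in the gas phase is 39.0 kcal/mol at B3LYP-D3(BJ)/def2-SVP, 46.3 kcal/mol at B3LYP/def2-SVP, 44.8 kcal/mol at M06-2X/def2-TZVP and 44.6 kcal/mol at ωB97M-V/def2-TZVP.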